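`c1ccc([N+:5](=[CH2:8])[O-:9])cc1.C[C:7]#[C:1]c1ncco1`

C8-C7 and O9-C1 are the bonds to be made in `c1ccc([N+:5](=[CH2:8])[O-:9])cc1.C[C:7]#[C:1]c1ncco1>>C[C:7]1=[C:1](c2ncco2)[O:9][N:5](c2ccccc2)[CH2:8]1`, and no bond breaks as drawn. The step drawn here, read from left to right, is a 1,3-dipolar cycloaddition of a nitrone to an alkyne.

What is the nitrone? Its carbon C8 is a methylene end, joined by a double bond to N5. N5 carries the formal positive charge and a phenyl ring. Its remaining neighbour, O9, carries the formal negative charge. C8 and O9 are thus the two outer atoms of the unit C8, N5, O9.

What is the alkyne? C7 and C1 are joined by the triple bond. C7 bears a methyl group. C1 bears an oxazole ring, attached through the ring carbon that stands between the ring nitrogen and the ring oxygen.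

Which end meets which? The methylene end C8 bonds to C7, the carbon with the methyl group, and O9 bonds to C1, the carbon with the oxazole ring.

What happens to the bonds already present? C8-N5 drops to a single bond. C7-C1, a triple bond in the alkyne, is a double bond in the product.

What is new in the product? It holds a five-membered ring of O9, N5, C8, C7 and C1. O9 is now bound to N5 and C1, and C8 to N5 and C7, with both formal charges gone.

Barriers from the complex of the two partners, in electronic energy, in the gas phase, on geometries optimised at B3LYP-D3(BJ)/def2-SVP.

The barrier of this step: 18.4 kcal/mol at M06-2X/def2-TZVP; 17.2 kcal/mol at ωB97M-V/def2-TZVP; the move, -1.2 kcal/mol.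

In its class the 55 steps computed alike have a median move of -1.4 kcal/mol; eight of ten of those steps lie between -2.1 kcal/mol and -1.0 kcal/mol: this step lies inside that span.

For a next step computed alike, put the ωB97M-V/def2-TZVP barrier at the M06-2X/def2-TZVP barrier plus the class's median, allowance 0.7 kcal/mol: eight of ten or more of the steps counted came within the allowance.

The bare distance between this step's two barriers is 1.2 kcal/mol; the sum with the median, 17.0 kcal/mol, is 0.2 kcal/mol off, within the allowance.

The 55 steps counted include this step.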